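I start with the dimethylamino group on the carbonyl, the part that moves. Here is the whole molecule: `n1c2cc(Cl)ccc2ncc1Oc1ccc(cc1)O[C@@H:3]([C:6](=[O:4])[N:5]([CH3:1])[CH3:2])C`. The motion is a turn around the carbon-nitrogen bond of a tertiary amide. I read the axis as C6-N5. N5 carries the methyls C1 and C2. C6 carries O4 and the branched carbon C3. C3 holds a methyl, a hydrogen and an ether oxygen. That oxygen leads to a benzene ring, and a second ether oxygen on the opposite side of the ring leads on to a chloroquinoxaline. C3 is the one stereocentre on the drawing. The source of the energies and geometries is OrbMol v2, which is a neural network potential. Before any number, a forecast came from the drawing alone.

The forecaster took C6-N5 for a partial double bond, with the nitrogen lone pair donating into the carbonyl, and reasoned that turning the dimethylamino group broke that donation, which made the barrier essentially the lost resonance. Start and end were judged almost equal in energy, as the turn only swapped the equivalent methyls C1 and C2; the forecaster mistakenly thought that the chiral neighbour alone could tell them apart, but their sites already differ by being cis or trans to O4, and the swap gives the same molecule. With no polar medium to stabilise the charge-separated ground state, the forecaster began from the barrier of a plain dimethyl amide in the gas phase. The branched carbon C3, with its methyl and aryloxy group, seemed to press against C1 at the start, and that strain, eased at the saddle as the methyls left the amide plane, pulled the estimate down. The electronegative ether oxygen on C3 was thought to make the carbonyl a little more electron-hungry and to push the estimate back up, offsetting the relief only in part, while the distant chloroquinoxaline and aryl ring were set aside. At the saddle the forecaster pictured a pyramidalised nitrogen with its lone pair pointing away from O4, and C6-N5 stretched almost to a single bond.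

Now the calculation. Barriers count from the starting form, as gas-phase electronic energy. The turn costs a climb of 16.3 kcal/mol to the saddle point. The path was followed from one starting conformer. The guess of 15.0 kcal/mol for the barrier came out 1.3 kcal/mol too low. End minus start is 0.0 kcal/mol, too little to call one the lower. I keep reading, stop by stop. C2 and C1 trade places: C2 is on the side of O4 at the outset, C1 at the finish. At the top the torsion angle O4-C6-N5-C1 comes to 59°; it is about -175° at the outset and about 5° at the finish. The dihedral angle O4-C6-N5-C2 passes from about 5° at the outset to -63° at the top and to about -170° at the finish. At the top both groups on N5 lean toward O4, one on each face of the carbonyl plane. Next I count angles. At the top the total of the bond angles around N5 comes to about 330°; it is 360° at the outset and 360° at the finish. I scan the other bonds. C6-O4 goes from 1.22 Å through 1.20 Å at the top to 1.22 Å. C6-C3 is 1.54 Å at the outset, 1.53 Å at the top and 1.54 Å at the finish. The potential imitates ωB97M-V with def2-TZVPD. Now the route. Only one of the two paths over the top was followed. Last comes the bond I care about. C6-N5 is 1.44 Å at the top, against 1.35 Å at the outset and 1.35 Å at the finish. The guess for the axis at the transition state, 1.45 Å, turned out 0.01 Å too long.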